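Begin with me at the reactant end of the path, with the ring exactly as drawn. Here is the reaction: `CO[C:7]1=[N:1][C@H:6](OC)[CH2:2]1>>CO[C:7](/[N:1]=[CH:6]/OC)=[CH2:2]`. On the left you have a four-membered ring. Which atoms make it up? Go round it: C7, N1, C6, C2, and back to C7. C7 carries a methoxy group and a double bond to N1. C6 carries the second methoxy group and one hydrogen. C2 is a methylene carbon, joined to both C6 and C7.

Now look to the right of the arrow. The ring is gone, and you read an open chain: C2 is a methylene end on C7, C7 still holds its methoxy group, and N1 links C7 to C6, which keeps its own methoxy group and its hydrogen. What happens at N1? On the left it has a double bond to C7 and a single bond to C6; on the right the two are swapped. Notice that both methoxy groups stay where they are, and no hydrogen moves. As drawn, from left to right, this step is a four-electron ring opening of a 1-azetine.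

Make the list of changes yourself; the two drawings give you all of it. C2-C6 breaks. C2-C7 rises to a double bond. N1-C6 rises to a double bond. C7-N1 drops to a single bond. That is four bonds to watch, and every one of them lies in the ring.

Now the conventions for our walk along the path. The level is B3LYP-D3(BJ)/def2-SVP in the gas phase and the energies are given in electronic energy, unless something else is named; a barrier is counted from the minimum at the reactant end of the path. Also, bond orders are Wiberg bond orders in the IAO basis.

Put your finger on C2 and C6, the pair that has to part. At 24% of the stretch of the path in which the bonds change the electronic energy at B3LYP-D3(BJ)/def2-SVP in the gas phase is 17.8 kcal/mol above the minimum at the reactant end of the path, with C2-C6 at 1.91 Å (bond order 0.74).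

Where does the transition state lie? The transition state comes at 43% of the stretch of the path in which the bonds change. Judged by how far the bond changes have come, the transition state is central.

How high is that saddle point? The climb comes out as a barrier of 22.5 kcal/mol in electronic energy above the minimum at the reactant end of the path at B3LYP-D3(BJ)/def2-SVP in the gas phase. Beside it stands a barrier of 26.1 kcal/mol in electronic energy above the minimum at the reactant end of the path at ωB97M-V/def2-TZVP//B3LYP-D3(BJ)/def2-SVP in the gas phase.

Where on the path does C2-C6 reach its midway mark? C2-C6 is half changed at 44% of the stretch of the path in which the bonds change.

Do the four bonds change in one sweep, or in separate stages? Along the path the bonds change in one stage.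

Now pass the saddle point and come back to C2 and C6. At 97% of the stretch of the path in which the bonds change the electronic energy at B3LYP-D3(BJ)/def2-SVP in the gas phase is 6.5 kcal/mol above the minimum at the reactant end of the path, with C2-C6 at 2.56 Å (bond order 0.11). At 97% of that stretch the path is not yet at its end: the energy there lies 15.6 kcal/mol above the minimum at the product end of the path. The step as a whole has a reaction energy in electronic energy between the minima at the two ends of the path at B3LYP-D3(BJ)/def2-SVP in the gas phase that comes to -9.1 kcal/mol.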